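`C/[N+:6]([CH2-:8])=[CH:5]\[C:7](C)=O.CO[C:4]#[CH:2]>>CO[C:4]1=[CH:2][CH2:8][N:6](C)[C@@H:5]1[C:7](C)=O`

`C/[N+:6]([CH2-:8])=[CH:5]\[C:7](C)=O.CC[C:4]#[CH:2]>>CC[C:4]1=[CH:2][CH2:8][N:6](C)[C@H:5]1[C:7](C)=O`

As drawn, from left to right, either reaction is a 1,3-dipolar cycloaddition of an azomethine ylide to an alkyne.

The methoxy member and the ethyl member differ in one group: the methoxy member's alkyne has a methoxy group on C4, and the ethyl member's alkyne has an ethyl group there. C4 is an atom that gains a bond, and that group stands directly on it. C2, the other end of the triple bond, carries a hydrogen. The ylide is the same molecule in both reactions. Its nitrogen, N6, bears a methyl group and a formal positive charge and is double-bonded to C5. C5 carries a hydrogen and an acetyl group, attached through C7. N6 is also joined to C8, a methylene carbon with a formal negative charge. Two bonds form in each reaction: C5-C4 and C8-C2. As drawn, none breaks. C4-C2, triple in the alkyne, is a double bond in the product, and the carbon-nitrogen double bond of the ylide is a single bond there. Each product is a neutral five-membered ring of C4, C2, C8, N6 and C5. N6 keeps its methyl group and C5 its acetyl group, while C4 holds the methoxy group in the methoxy member's product and the ethyl group in the ethyl member's.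

The zero of both barriers is the separated molecules; every barrier below is an electronic energy in the gas phase; two barriers that lie 1.0 kcal/mol or less apart count as too close to call; the energies at both levels rest on the geometries optimised at B3LYP-D3(BJ)/def2-SVP.

For the methoxy member the barrier at M06-2X/def2-TZVP is 4.5 kcal/mol, for the ethyl member it is 6.0 kcal/mol: the methoxy member has the lower barrier, by 1.5 kcal/mol.

At ωB97M-V/def2-TZVP the barrier is 3.5 kcal/mol for the methoxy member and 5.4 kcal/mol for the ethyl member; between the two lies a gap of 1.9 kcal/mol, the methoxy member being the lower.

Going from M06-2X/def2-TZVP to ωB97M-V/def2-TZVP, the barrier of the methoxy member moves by -1.0 kcal/mol, that of the ethyl member by -0.6 kcal/mol; the ethyl member's barrier less the methoxy member's makes a gap of +1.5 kcal/mol before the change and of +1.9 kcal/mol after, a move of 0.4 kcal/mol.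

Across 77 counted pairs of 77 reactions in this class, the sizes of the moves have these medians: 0.6 kcal/mol for a barrier, 0.2 kcal/mol for a gap; for eight of ten gaps the move is 0.3 kcal/mol or less; of the 51 pairs whose gap is called at M06-2X/def2-TZVP, the order at ωB97M-V/def2-TZVP is the same in 45, the reverse in none and too close to call in 6; this pair is one of those counted.

When a further pair of the class is taken up, the gap at M06-2X/def2-TZVP carries over to ωB97M-V/def2-TZVP as it is, within 0.3 kcal/mol in eight cases of ten; against a gap's 0.2 kcal/mol, a barrier's own median move is 0.6 kcal/mol: twice as much or more; the 0.3 kcal/mol comes from the spread of the gaps' moves and says nothing of the error of either level.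

For this pair the gap's move is 0.4 kcal/mol: beyond the 0.3 kcal/mol that covers eight cases of ten; and the order stands: the lower barrier is the methoxy member's at M06-2X/def2-TZVP and at ωB97M-V/def2-TZVP.

How often such an estimate holds was counted on some computed cases of the class; for further cases it may hold less often.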